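`C[CH2:4][C:6][N:1](C)C`

Look at H4-C6 and H4-C4 in `C[CH2:4][C:6][N:1](C)C>>C/[CH:4]=[CH:6]\[N:1](C)C`: which of the two has to be made, and which has to be broken? H4-C6 forms, and H4-C4 breaks. The step drawn here, read from left to right, is a 1,2-shift of hydrogen in a singlet carbene. What do you have on the left? The reactant `C[CH2:4][C:6][N:1](C)C` is a carbene with its divalent centre at C6, which carries the dimethylamino group through N1 and, as drawn, has no hydrogen. And C4? You can read it as a methylene carbon: it holds H4 and one further hydrogen, and it bears a methyl group. What stands on the right? The product `C/[CH:4]=[CH:6]\[N:1](C)C` is an enamine. C4-C6 rises to a double bond, and you will see the methyl group on C4 and the dimethylamino group on C6 drawn cis across it. C4 and C6 each carry one hydrogen on this side.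

In this class one molecule becomes another; both reaction energies are taken between the reactant and the product, each at its lowest located minimum, the reactant side's energy being taken off the product side's; everything here is at B3LYP-D3(BJ)/def2-SVP in the gas phase, the geometries and harmonic frequencies too; free energies are for ideal gases at 298.15 K, each species at 1 atm. The electronic reaction energy of this step, -31.9 kcal/mol, becomes -31.3 kcal/mol in free energy: the correction amounts to +0.6 kcal/mol. +0.3 kcal/mol is the entropy term by itself: with the count of molecules unchanged, translation carries over and rotation nearly so; beside the entropy term stands +0.3 kcal/mol of zero-point energy and thermal enthalpy. Across all classes, over 14,077 computed steps in which one molecule becomes another (none larger than 26 non-hydrogen atoms), the correction has a median of 0.0 kcal/mol, and four in five lie between -1.7 kcal/mol and +2.8 kcal/mol; for a step whose class is not counted, that gives: the electronic reaction energy as it stands, margin 2.8 kcal/mol. For the 117 steps counted in this class alone the correction has a median of +1.7 kcal/mol and spans +0.3 kcal/mol to +2.8 kcal/mol in four cases of five; the step told here stands inside that range. For a further step of the class: add 1.7 kcal/mol to its electronic reaction energy to obtain the one in free energy; margin 1.4 kcal/mol (how far that range reaches from its median); it is the correction's spread that the margin measures: how accurate the reaction energy is at this level is another matter. Worked on this step, the rule by the count of molecules keeps -31.9 kcal/mol; computed: -31.3 kcal/mol; 0.6 kcal/mol apart, inside the count's margin of 2.8 kcal/mol. The class's rule, worked likewise: -31.9 kcal/mol plus 1.7 kcal/mol gives -30.2 kcal/mol, 1.1 kcal/mol from the computed -31.3 kcal/mol, inside the class's margin of 1.4 kcal/mol; the nearer estimate is the coarser one.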